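Let us put the two partners on the board. The diene is `C1CC1/[CH:1]=[CH:2]/[CH:7]=[CH2:3]`: a cyclopropyl group sits on C1, the other terminus, C3, is a bare methylene end, and C2 and C7 are the two inner carbons. The dienophile is `C/[CH:6]=[CH:4]/[N+](=O)[O-]`: the nitro group sits on C4 and the methyl group on C6, trans across the double bond.

Two bonds must form, and each carbon of the dienophile can go to either terminus of the diene. One pairing we call meta, C3 to C4 and C1 to C6, drawn here in its exo form: `C1CC1/[CH:1]=[CH:2]/[CH:7]=[CH2:3].C/[CH:6]=[CH:4]/[N+](=O)[O-]>>C[C@H:6]1[C@@H:1](C2CC2)[CH:2]=[CH:7][CH2:3][C@@H:4]1[N+](=O)[O-]`. The other we call ortho, C3 to C6 and C1 to C4, with the cyclopropyl carbon joined to the nitro carbon, drawn here in its endo form: `C1CC1/[CH:1]=[CH:2]/[CH:7]=[CH2:3].C/[CH:6]=[CH:4]/[N+](=O)[O-]>>C[C@H:6]1[CH2:3][CH:7]=[CH:2][C@H:1](C2CC2)[C@@H:4]1[N+](=O)[O-]`. Each pairing has an exo and an endo form, which gives four paths, and in all four the reacting atoms form a ring of six atoms at the transition state. On every path C2-C1, C3-C7 and C4-C6 drop to single bonds, and C7-C2 rises to a double bond.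

The forecaster reasoned that the cyclopropyl group would act as a donor and would push the largest coefficient of the diene's occupied orbital onto C3. It thought that the nitro group would concentrate the dienophile's empty orbital on C6. The forecaster argued that the best orbital match would pair C3 with C6, and that the meta paths would be slower. The forecaster judged that an endo nitro group would gain attractive overlap with the double bond developing between C2 and C7, and that endo would beat exo in both pairings. The forecaster thought that the barriers would rise from endo ortho through exo ortho and endo meta to exo meta.

Energies are given in electronic energy at ωB97M-V/def2-TZVP//B3LYP-D3(BJ)/def2-SVP in the gas phase and a barrier is counted from the separated molecules, unless something else is named. The blind forecast that the barriers would rise in the order the endo ortho path, the exo ortho path, the endo meta path and the exo meta path does not hold: in rising order of the barrier in electronic energy above the separated molecules at ωB97M-V/def2-TZVP//B3LYP-D3(BJ)/def2-SVP in the gas phase: the endo ortho path, 15.5 kcal/mol, and the exo meta path, 16.4 kcal/mol, and the exo ortho path, 16.5 kcal/mol, about the same; the endo meta path, 18.5 kcal/mol.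

Looking across the pairings, the barrier in electronic energy above the separated molecules at ωB97M-V/def2-TZVP//B3LYP-D3(BJ)/def2-SVP in the gas phase of the endo ortho path and that of the exo meta path lie 0.9 kcal/mol apart, which counts as about the same. The endo ortho path and the exo meta path lie too close to name a winner. The exo ortho path comes in beside them: the barrier in electronic energy above the separated molecules at ωB97M-V/def2-TZVP//B3LYP-D3(BJ)/def2-SVP in the gas phase of the endo ortho path and that of the exo ortho path lie 1.0 kcal/mol apart, which counts as about the same. For the endo meta path, the barrier in electronic energy above the separated molecules at ωB97M-V/def2-TZVP//B3LYP-D3(BJ)/def2-SVP in the gas phase of the endo meta path lies 3.0 kcal/mol above that of the endo ortho path. Over all four paths the calculation has a range of 3.0 kcal/mol between the lowest and the highest value of the barrier in electronic energy above the separated molecules at ωB97M-V/def2-TZVP//B3LYP-D3(BJ)/def2-SVP in the gas phase in the series.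

What do the transition states look like? Bond orders are Wiberg bond orders in the IAO basis, at B3LYP-D3(BJ)/def2-SVP. The transition state is early in all four paths.

Now the two new bonds, path by path. For the exo form of the meta pairing, C3-C4 has made 32% of its change in bond order at the transition state of the exo meta path, and C1-C6 has made 40% of its change in bond order. On average the two forming bonds stand at 36% of their change in bond order. In the endo form of that pairing, C3-C4 has made 32% of its change in bond order at the transition state of the endo meta path, and C1-C6 has made 38% of its change in bond order. On average the two forming bonds stand at 35% of their change in bond order.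

We turn to the ortho pairing, with C3-C6 and C1-C4 as the new bonds. In its exo form, C3-C6 has made 51% of its change in bond order at the transition state of the exo ortho path, and C1-C4 has made 18% of its change in bond order. C3-C6 is further along than C1-C4 at the transition state of the exo ortho path. On average the two forming bonds stand at 34% of their change in bond order at the transition state of the exo ortho path. In its endo form, C3-C6 has made 46% of its change in bond order at the transition state of the endo ortho path, and C1-C4 has made 23% of its change in bond order. C3-C6 is further along than C1-C4 at the transition state of the endo ortho path. On average the two forming bonds stand at 34% of their change in bond order at the transition state of the endo ortho path.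

We can put all four transition states on one line: in rising order of the synchronicity at the transition state: the exo ortho path, 0.52; the endo ortho path, 0.66; the exo meta path, 0.90, and the endo meta path, 0.92, about the same.

That leaves the six-membered rings that close, such as `C[C@@H]1CC=C[C@H](C2CC2)[C@H]1[N+](=O)[O-]` from the exo ortho path. In rising order of the reaction energy in electronic energy between the separate, relaxed molecules of the two sides at ωB97M-V/def2-TZVP//B3LYP-D3(BJ)/def2-SVP in the gas phase: the exo ortho path, -48.5 kcal/mol; the endo meta path, -46.7 kcal/mol, and the endo ortho path, -46.4 kcal/mol, and the exo meta path, -46.1 kcal/mol, about the same.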